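How high is the barrier of this step in two kinds of calculation, and what do I allow on a next step like it?

Let us read the groups off the drawing, `C[C@:4](N)([OH:6])[C:8](O)(O)O>>O[CH:8](O)O.C[C:4](N)=[O:6]`: C4 carries a methyl group, an amino group and a hydroxyl group made of O6 and H6, and its fourth bond goes to C8. As drawn, C4 is a stereocentre. C8, right next to it, carries three hydroxyl groups beside that bond to C4. By its class are meant the steps of two public data sets, computed anew, that share its pattern of bonds formed, broken and changed in order between the same elements.

Now take the reactant as a whole. It is one neutral molecule with no ring and no multiple bond as drawn: two saturated carbons joined by C8-C4, and every other bond on those two carbons is a single bond to oxygen, to nitrogen or to the methyl carbon. The step takes this molecule apart into two neutral molecules. Two bonds break and one forms, and a fourth changes its order. O6-H6 breaks, and C8-C4 breaks. C8-H6 forms, so the hydrogen taken from the oxygen on one carbon ends up on the neighbouring carbon. C4-O6 rises to a double bond. At the saddle point H6, O6, C4 and C8 form a ring of four atoms. The methyl and amino groups on C4 and the three hydroxyl groups on C8 stay in place as drawn. Two molecules result: `O[CH:8](O)O`, in which C8 now bears the former H6 beside its hydroxyl groups, and `C[C:4](N)=[O:6]`, acetamide, in which C4 is now a carbonyl carbon.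

On geometries from B3LYP-D3(BJ)/def2-SVP throughout: electronic energies in the gas phase, with barriers from the minimum at the reactant end of the path. From M06-2X/def2-TZVP to ωB97M-V/def2-TZVP this step's barrier goes from 74.7 kcal/mol to 73.5 kcal/mol: by -1.2 kcal/mol. Its class, 194 steps computed alike, has a median of -0.3 kcal/mol for that change, with eight of ten from -1.2 kcal/mol to 0.0 kcal/mol: this step lies at the lower edge of that span. A small median move, -0.3 kcal/mol: what counts on a next step of this class computed alike is the allowance, 0.9 kcal/mol around the barrier at M06-2X/def2-TZVP with the median added: it held in eight of ten or more of these steps. For this step too the sum came within the allowance: 74.4 kcal/mol, 0.9 kcal/mol from its barrier at ωB97M-V/def2-TZVP; without the median added the miss is 1.2 kcal/mol; this step is one of the 194 steps counted.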